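A: Look at the groups on the ring of `C[C:8]1=[C:5](c2ncco2)[N:2](C)[C:3](=[O:1])[C:4]1=O`: a methyl group on N2, a methyl group on C8, an oxazole ring on C5, and a doubly bonded oxygen on each of C3 and C4.

B: So five atoms close the ring, C3 and C4 are neighbouring carbonyl carbons, and C3 is bonded to the nitrogen. C8 and C5 carry the ring's one carbon-carbon double bond. Where does it go from there?

A: Here is the whole reaction: `C[C:8]1=[C:5](c2ncco2)[N:2](C)[C:3](=[O:1])[C:4]1=O>>C[C:8](/[C:5](c1ncco1)=[N:2]/C)=[C:4]=O.[C-:3]#[O+:1]`.

B: On the right I count two species, `C/N=C(/C(C)=C=O)c1ncco1` and `[C-]#[O+]`. Which bonds of the ring must go?

A: N2-C3 breaks and C3-C4 breaks, so the ring is open and C3 departs with O1 as carbon monoxide.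

B: What becomes of the open chain?

A: N2 keeps its methyl group, and N2-C5 rises to a double bond, which gives an imine. C8-C5 drops to a single bond. C4-C8 rises to a double bond, so C4 now carries two double bonds, one to C8 and one to its own oxygen: a ketene.

B: And the departing fragment?

A: C3-O1 rises to a triple bond, drawn with a negative formal charge on C3 and a positive one on O1. The oxazole ring and the two methyl groups stand on the right just as they stand on the left.

B: All six changes belong to the same step, with one saddle point between the ring and the two products. How high is it?

A: No structure was relaxed in a solvent: each number there rests on single points at the gas-phase geometries and is set against the gas phase; energies are electronic, at B3LYP-D3(BJ)/def2-SVP, the barrier counted from the minimum at the reactant end of the path; 0.5 kcal/mol or less counts as about the same. The calculation finds a barrier of 53.4 kcal/mol in the gas phase for this extrusion of carbon monoxide.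

B: With the conductor-like model, acetonitrile raises the barrier by 4.1 kcal/mol; toluene raises it by 2.2 kcal/mol.

A: With SMD, acetonitrile raises the barrier by 5.6 kcal/mol; toluene raises it by 4.0 kcal/mol.

B: For toluene SMD leaves the barrier 1.8 kcal/mol above the conductor-like model's, the larger of the two gaps between the models.

A: Charges are IAO charges. The labelled atoms are, in the reactant, the nitrogen N2, the carbonyl carbon C3 with its oxygen O1, the carbonyl carbon C4, and the carbons C5 and C8: N2-C3 and C3-C4 break, N2-C5 and C4-C8 rise to double bonds, C3-O1 rises to a triple bond, and C8-C5 drops to a single bond.

B: At the transition state the labelled atoms bear about as much charge, signs aside, as at the reactant end of the path.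

A: Take 100 steps computed alike whose labelled atoms bear about as much charge, signs aside, at the transition state: acetonitrile in the conductor-like model lowers the barrier in 48 of them, leaves it about the same in 35 and raises it in 17; this step is among the 17 with the higher barrier; in SMD acetonitrile raises this step's barrier.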